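`Fc1cccc([C:1]([CH:8]=[C:4]=[O:6])=[O:2])c1.CO[C:10]#[CH:9]>>CO[c:10]1[o:2][c:1](-c2cccc(F)c2)[cH:8][c:4](=[O:6])[cH:9]1`

`Fc1cccc([C:1]([CH:8]=[C:4]=[O:6])=[O:2])c1.C[C:10]#[CH:9]>>C[c:10]1[o:2][c:1](-c2cccc(F)c2)[cH:8][c:4](=[O:6])[cH:9]1`

The two reactions shown share their class: either one, taken from left to right as drawn, is a [4+2] cycloaddition of an alpha-oxoketene with an alkyne to a 4H-pyran-4-one.

The one change between the two: the methoxy member carries a methoxy group on C10 where the methyl member carries a methyl group. Left-hand side, in both members: two separate molecules. One is the alpha-oxoketene, identical in each: ketone carbon C1 with its oxygen O2 and the meta-fluorophenyl ring, then C8 with one hydrogen, then ketene carbon C4 with its oxygen O6. The other is the alkyne, with a hydrogen on C9 at one end and the varied group on C10 at the other. Right-hand side, in both members: one molecule, built around a six-membered ring with one oxygen in it. Going round that ring: O2, C1, C8, C4, C9, C10. Two bonds are new on the right: O2-C10 forms and C4-C9 forms. No bond is gone. Reading the ring in one drawing with localised double bonds, O2-C1 drops to a single bond, C8-C4 drops to a single bond, C1-C8 rises to a double bond, and the triple bond C10-C9 is a double bond on the right. Now the varied group. The methoxy member has it attached to C10 through its oxygen, the methyl member through its carbon. On the left-hand side it sits directly on an alkyne carbon. On the right-hand side it sits on ring carbon C10, the end of the new bond O2-C10. On both sides, then, it stands on an atom whose bonds change.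

Lower means further towards the negative; at 1.0 kcal/mol or less apart, two reaction energies are too close to call; only the medium changes; the reaction energies stay electronic and at B3LYP-D3(BJ)/def2-SVP; in the solvent model no structure is relaxed again: reactants and products stand as optimised in the gas phase; a reaction energy is, for both members, the difference between the separate, relaxed molecules of the two sides, left-hand side subtracted from right-hand side.

Taken in the gas phase, the reaction energy is -75.9 kcal/mol in the methoxy member's case and -63.8 kcal/mol in the methyl member's: the methoxy member is lower in reaction energy by 12.1 kcal/mol.

For the reaction energy in a conductor-like polarizable continuum model of toluene the calculation returns -75.7 kcal/mol for the methoxy member and -63.4 kcal/mol for the methyl member: the methoxy member is lower in reaction energy by 12.3 kcal/mol.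

Subtracting the methoxy member's reaction energy from the methyl member's gives the energy of a formal exchange: the methyl member's reaction forwards, the methoxy member's backwards.

Putting the conductor-like model of toluene in place of the gas phase shifts the methoxy member's reaction energy by +0.2 kcal/mol and the methyl member's by +0.4 kcal/mol; the difference between the two changes by 0.2 kcal/mol, from +12.1 kcal/mol to +12.3 kcal/mol.

For 333 pairs from 229 reactions of the class, the median sizes are 0.6 kcal/mol for the shift of a reaction energy and 0.2 kcal/mol for the change of a difference; in eight pairs out of ten the change stays at 0.5 kcal/mol or less; ranking is possible in the gas phase for 217 pairs: in the conductor-like model of toluene the ranking comes out the same in 207, opposite in none, too close to call in 10; that count includes this pair.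

For a pair of the class that was not counted, take the difference in the conductor-like model of toluene to be its value in the gas phase: within 0.5 kcal/mol of that value eight times out of ten; of the 217 ranked pairs the ranking survives in 207; for a single reaction energy the median shift is 0.6 kcal/mol, two times the difference's 0.2 kcal/mol or more; whether the continuum model is right in itself, these counts do not say.

This pair: a change of 0.2 kcal/mol in the difference, within the 0.5 kcal/mol that covers eight pairs in ten; the ranking is the same both times: the methoxy member lies lower in the gas phase and in the conductor-like model of toluene.

How often such an estimate holds was counted on some computed cases of the class; for further cases it may hold less often.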